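`C/[N+:7]([CH2-:2])=[CH:3]/C.Cl[C:5]#[CH:1]>>C[N:7]1[CH2:2][CH:1]=[C:5](Cl)[C@@H:3]1C`

`C/[N+:7]([CH2-:2])=[CH:3]/C.c1ccc([C:5]#[CH:1])nc1>>C[N:7]1[CH2:2][CH:1]=[C:5](c2ccccn2)[C@H:3]1C`

The pair shown is made of two reactions of a single class: from left to right as drawn, a 1,3-dipolar cycloaddition of an azomethine ylide to an alkyne each time.

Same ylide on the left in both reactions: N7 carries a methyl group and a formal positive charge, C2 is a methylene end with a formal negative charge, and C3, double-bonded to N7, carries a methyl group. The other left-hand molecule is an alkyne, C5 triple-bonded to C1, with a hydrogen on C1. Here is the one change: in the chloro member C5 carries a chlorine atom; in the 2-pyridyl member C5 carries a pyridine ring, attached through the ring carbon next to the ring nitrogen.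

Right-hand side, each time: one neutral molecule, a ring of five atoms running N7, C2, C1, C5, C3. New bonds for both members: C3-C5 and C2-C1. C3-N7 drops to a single bond, and the triple bond C5-C1 drops to a double bond. The formal charges on N7 and C2 are gone.

Where the changed group sits: on the left-hand side on C5, an alkyne carbon; on the right-hand side on C5 again, now a ring carbon double-bonded to C1 and bonded to C3. Either way, it stands directly on an atom whose bonds change.

Reaction energies are ranked with their signs, the more negative being the lower, and not ranked at 1.0 kcal/mol or less apart; at neither level is a structure relaxed again: reactants and products stand as optimised at B3LYP-D3(BJ)/def2-SVP; only the level changes; the reaction energies stay electronic and in the gas phase; for both members the reaction energy is taken between the separate, relaxed molecules of the two sides, right-hand side less left-hand side.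

At M06-2X/def2-TZVP the reaction energy of the chloro member is -88.5 kcal/mol and that of the 2-pyridyl member -83.4 kcal/mol; the chloro member's reaction energy is the lower of the two, by 5.1 kcal/mol.

The reaction energies at ωB97M-V/def2-TZVP are -93.7 kcal/mol (the chloro member) and -88.3 kcal/mol (the 2-pyridyl member), so that the chloro member lies 5.4 kcal/mol lower.

The difference, the 2-pyridyl member's reaction energy less the chloro member's, is what a formal exchange would cost or give: the 2-pyridyl member's reaction forwards together with the chloro member's backwards.

The step from M06-2X/def2-TZVP to ωB97M-V/def2-TZVP changes the reaction energy of the chloro member by -5.2 kcal/mol and that of the 2-pyridyl member by -4.9 kcal/mol; the difference reads +5.1 kcal/mol at M06-2X/def2-TZVP and +5.4 kcal/mol at ωB97M-V/def2-TZVP and so changes by 0.3 kcal/mol.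

For this class the count runs over 545 pairs, which draw on 374 reactions: signs aside, the median is 5.4 kcal/mol for a reaction energy's shift and 0.3 kcal/mol for a difference's change, and 0.9 kcal/mol bounds the change in eight pairs out of ten; a lower member is named at M06-2X/def2-TZVP in 467 pairs; at ωB97M-V/def2-TZVP that member stays lower in 461, gives way in none, and the call is too close in 6; this pair was itself counted.

On a further pair from this class, estimate the difference at ωB97M-V/def2-TZVP by the one at M06-2X/def2-TZVP; eight times out of ten the two lie within 0.9 kcal/mol; of the 467 ranked pairs the ranking survives in 461; for a single reaction energy the median shift is 5.4 kcal/mol, two times the difference's 0.3 kcal/mol or more; what is measured is the change of level, not the error of either level.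

The rule, applied to this pair, misses by 0.3 kcal/mol, within the 0.9 kcal/mol allowed; at M06-2X/def2-TZVP as at ωB97M-V/def2-TZVP, the lower reaction energy belongs to the chloro member.

How often such an estimate holds was counted on some computed cases of the class; for further cases it may hold less often.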